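`CC(C)(C)[CH:3]=[N+:7]=[N-:8].FC(F)[C:1]#[CH:6]>>CC(C)(C)[C@H:3]1[N:7]=[N:8][CH:6]=[C:1]1C(F)F`

`CC(C)(C)[CH:3]=[N+:7]=[N-:8].N#CC[C:1]#[CH:6]>>CC(C)(C)[C@@H:3]1[N:7]=[N:8][CH:6]=[C:1]1CC#N`

The two reactions shown share their class: either one, taken from left to right as drawn, is a 1,3-dipolar cycloaddition of a diazo compound to an alkyne.

The substituent on C1 is the one group changed: the difluoromethyl group in the difluoromethyl member, the cyanomethyl group in the cyanomethyl member. On the left-hand side of each reaction stand two molecules. One is the diazo compound, with a tert-butyl group on C3, the chain C3, N7, N8, a positive formal charge on N7 and a negative formal charge on N8. The other is a terminal alkyne with the triple bond C1-C6. On the right-hand side of each stands one molecule, with a five-membered ring of C3, N7, N8, C6 and C1. C3-C1 forms and N8-C6 forms, two new bonds between the ends of the diazo chain and the ends of the alkyne. C3-N7 drops to a single bond, C1-C6 drops to a double bond, and the formal charges on N7 and N8 are gone. The changed group stands on C1 on both sides, directly on an atom whose bonds change. On the right-hand side that atom is a ring carbon, which places the group next to C3 and C6, with N7 and N8 further off. In the difluoromethyl group the carbon bound to C1 carries the two fluorines. In the cyanomethyl group the carbon bound to C1 is a methylene, and the cyano group stands one carbon further off.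

Either member's reaction energy is a difference between the separate, relaxed molecules of the two sides: right-hand side less left-hand side; which member has the lower, that is the more negative, reaction energy is said only for differences above 1.0 kcal/mol; the level B3LYP-D3(BJ)/def2-SVP and electronic energy are common to the four reaction energies; the structures of reactants and products were optimised once, in the gas phase, and both media use them.

The difluoromethyl member has a reaction energy of -62.1 kcal/mol in the gas phase, the cyanomethyl member one of -58.3 kcal/mol: a difference of 3.8 kcal/mol, and the difluoromethyl member lies lower.

The difluoromethyl member's reaction energy in a conductor-like polarizable continuum model of acetonitrile amounts to -62.5 kcal/mol, the cyanomethyl member's to -59.3 kcal/mol, so that the difluoromethyl member lies 3.2 kcal/mol lower.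

The difference, the cyanomethyl member's reaction energy less the difluoromethyl member's, is itself a reaction energy: that of a formal exchange, the cyanomethyl member's reaction run forwards and the difluoromethyl member's run backwards.

As the medium changes, the difluoromethyl member's reaction energy shifts by -0.4 kcal/mol, the cyanomethyl member's by -1.0 kcal/mol; that takes the difference from +3.8 kcal/mol to +3.2 kcal/mol: a change of 0.6 kcal/mol.

Within the class (329 counted pairs from 315 reactions), signs aside, the median is 1.0 kcal/mol for a reaction energy's shift and 0.6 kcal/mol for a difference's change, and 1.6 kcal/mol bounds the change in eight pairs out of ten; a lower member can be named in the gas phase in 261 pairs: in the conductor-like model of acetonitrile the same member is lower in 227, the other in none, and the call is too close in 34; this pair is part of that count.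

For a pair of the class that was not counted, the difference in the gas phase is kept as the estimate in the conductor-like model of acetonitrile, with 1.6 kcal/mol either way covering eight cases out of ten; the ranking is kept in 227 of 261 ranked pairs; for a single reaction energy the median shift is 1.0 kcal/mol, above the difference's 0.6 kcal/mol yet under two times that; the counts compare one setting with the other and give no verdict on the continuum model.

This pair: a change of 0.6 kcal/mol in the difference, within the 1.6 kcal/mol that covers eight pairs in ten; the difluoromethyl member stays the lower member, in the gas phase and in the conductor-like model of acetonitrile.

How often such an estimate holds was counted on some computed cases of the class; for further cases it may hold less often.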